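How high is the barrier for `C[C:8](N)=[N+:7]=[CH-:6].C[CH2:2]C>>C[C:8](N)([N:7]=[CH2:6])[CH:2](C)C`, and how much does that number depend on the level of theory?

Let us begin with the bonds. Two bonds have to form, C6-H2 and C8-C2, and one has to break, C2-H2. C8-N7 drops to a single bond.

Now look at the molecules on the left. In `[CH-:6]=[N+:7]=[C:8](C)N`, C8 carries a methyl group and an amino group and is joined by a double bond to N7, which bears a formal positive charge. N7 is double-bonded in turn to C6, which bears a formal negative charge. The partner is propane, `C[CH2:2]C`, and C2 is its middle carbon. H2 moves from C2 to C6 in the same step in which C2 bonds to C8. In the product, `[CH2:6]=[N:7][C:8](C)(N)[CH:2](C)C`, both formal charges are gone, and C8 carries four single bonds: to the methyl group, the amino group, N7 and C2.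

Your second question needs some care. The saddle point and the minima on both sides were optimised at B3LYP-D3(BJ)/def2-SVP, and every other level is a single point on those geometries. What does going to another level do to the barrier, and in which direction?

Let me fix the convention: energies are given in electronic energy at B3LYP-D3(BJ)/def2-SVP in the gas phase, unless something else is named, and a barrier is counted from the separated molecules.

The first single point comes next.

Set against B3LYP-D3(BJ)/def2-SVP, M06-2X/def2-TZVP//B3LYP-D3(BJ)/def2-SVP raises the barrier, counted from the separated molecules, by 6.6 kcal/mol, both in electronic energy in the gas phase.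

Then comes the second single point, on the same geometries.

Set against B3LYP-D3(BJ)/def2-SVP, ωB97M-V/def2-TZVP//B3LYP-D3(BJ)/def2-SVP raises the barrier, counted from the separated molecules, by 5.5 kcal/mol, both in electronic energy in the gas phase.

With those shifts in hand, what are the barriers themselves?

The barrier in electronic energy above the separated molecules in the gas phase, always with the saddle point and the minima on both sides as optimised at B3LYP-D3(BJ)/def2-SVP, comes to 29.7 kcal/mol at B3LYP-D3(BJ)/def2-SVP, 36.4 kcal/mol at M06-2X/def2-TZVP and 35.3 kcal/mol at ωB97M-V/def2-TZVP.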